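`COc1ccc([C:6]([O:9][CH2:8][CH:2]=[CH2:5])=[S:3])cc1>>COc1ccc([C:6](=[O:9])[S:3][CH2:5][CH:2]=[CH2:8])cc1`

`CC(C)[C:6]([O:9][CH2:8][CH:2]=[CH2:5])=[S:3]>>CC(C)[C:6](=[O:9])[S:3][CH2:5][CH:2]=[CH2:8]`

As drawn, from left to right, either reaction is a [3,3] rearrangement of an O-allylic thiono compound to the S-allylic thiolo compound, drawn as one step.

What stays the same in both reactions is the allyl chain and the way it is tied on. In each starting molecule, C6 carries a double bond to sulfur S3 and a single bond to oxygen O9. O9 holds the allyl chain by its methylene end C8; C2 is the middle carbon and C5 the far alkene carbon. In both reactions S3-C5 forms and O9-C8 breaks. C6-O9 rises to a double bond and S3-C6 drops to a single bond. C8-C2 rises to a double bond and C2-C5 drops to a single bond. The reacting atoms form a ring of six atoms: S3, C5, C2, C8, O9 and C6.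

The one group that is changed sits on C6: an aromatic ring with a methoxy group opposite the point of attachment in the 4-methoxyphenyl member, and a carbon bearing two methyl groups in the isopropyl member. C6 is a reacting atom; its bonds to S3 and O9 stay in place and change in kind. The changed group lies outside the ring of six.

Each product has a carbonyl at C6, with O9 as its oxygen. S3 now holds the allyl chain through C5, and the alkene lies between C2 and C8.

Gaps of 1.0 kcal/mol or less are left uncalled; all barriers here are electronic energies in the gas phase; both levels use one set of geometries, optimised at B3LYP-D3(BJ)/def2-SVP; a barrier means, for both members, the height above the reactant at its lowest located minimum. The members are compared by their chair transition states, and the boat ones are left out.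

For the 4-methoxyphenyl member the barrier at B3LYP-D3(BJ)/def2-SVP is 28.6 kcal/mol, for the isopropyl member it is 30.1 kcal/mol; between the two lies a gap of 1.5 kcal/mol, the 4-methoxyphenyl member being the lower.

At B3LYP-D3(BJ)/def2-TZVP the barrier is 27.2 kcal/mol for the 4-methoxyphenyl member and 28.2 kcal/mol for the isopropyl member: the two lie 1.0 kcal/mol apart, too close to call.

With the change of level the 4-methoxyphenyl member's barrier moves by -1.4 kcal/mol and the isopropyl member's by -1.9 kcal/mol; the gap between the two, counted as the isopropyl member's barrier less the 4-methoxyphenyl member's, changes from +1.5 kcal/mol to +1.0 kcal/mol, by 0.5 kcal/mol.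

For the 143 pairs counted in this class, which 121 reactions make up, a single barrier moves by a median of 1.4 kcal/mol, the gap of a pair by a median of 0.3 kcal/mol, signs left aside; eight of ten gaps stay within 0.8 kcal/mol; counted over the 79 pairs whose gap is called at B3LYP-D3(BJ)/def2-SVP: the same order at B3LYP-D3(BJ)/def2-TZVP in 63, the other order in none, too close to call in 16; this pair is one of those counted.

Should a further pair of this class come up, the estimate of the gap at B3LYP-D3(BJ)/def2-TZVP is the gap at B3LYP-D3(BJ)/def2-SVP, to within 0.8 kcal/mol in eight cases of ten; a single barrier is another matter: its median move, 1.4 kcal/mol, is at least twice the gap's, 0.3 kcal/mol; how true either level is lies outside these numbers.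

This pair's own move of the gap, 0.5 kcal/mol, lies within the 0.8 kcal/mol that covers eight cases of ten; the 4-methoxyphenyl member has the lower barrier at B3LYP-D3(BJ)/def2-SVP; at B3LYP-D3(BJ)/def2-TZVP the two are too close to call.

How often such an estimate holds was counted on some computed cases of the class; for further cases it may hold less often.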